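On seeing the two structures, the forecaster thought of a ring-forming addition in which both ends of a three-atom unit add across a carbon-carbon double bond. The drawings allow that reading. One molecule is `Br[C:5]#[N+:2][O-:8]`, a linear chain with bromine on C5, a formal positive charge on N2 and a formal negative charge on O8. The other is `CO[C:4]1=[CH:9]CCCC1=O`, a six-membered ring ketone whose double bond C9-C4 carries a methoxy group on C4, next to the carbonyl carbon. In the product `CO[C@@:4]12C(=O)CCC[C@@H:9]1[C:5](Br)=[N:2][O:8]2` a new five-membered ring is fused to the old ring. C5-C9 forms and O8-C4 forms, C9-C4 drops to a single bond, and C5-N2 drops from a triple to a double bond.

The forecaster reasoned that the methoxy group would push electron density onto C9. It thought that the neighbouring ketone would pull density away from C4. To the forecaster, C5 was the electrophilic end of the three-atom unit, so the carbon-carbon contact should be the tighter of the two at the saddle point. The oxygen end was expected to close onto a carbon that already carries the methoxy group and the carbonyl carbon, and the forecaster judged that this approach would be the harder one, so that its distance should be clearly the longer.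

For the barrier, the forecaster argued that additions of this kind should be easy. It thought that bromine would make C5 still more electrophilic and that this would help the attack on the nucleophilic end of the double bond. Against that, the forecaster assumed a cost for the three substituents on the double bond and for the lost conjugation with the ketone, and it guessed a value balancing these. The forecaster reasoned that two new single bonds paid for by pi bonds would release a good deal of energy. From that it expected a saddle point with both new bonds still long and the ring unclosed.

Now to the calculation, with names settled: partner A is `[O-:8][N+:2]#[C:5]Br`, which bears N2, C5 and O8, and partner B is `CO[C:4]1=[CH:9]CCCC1=O`, which bears C4 and C9. The reacting atoms form a ring of five atoms at the saddle point, and the optimised structure has a single imaginary frequency of 328i cm-1. The carbon-carbon contact comes out as a C5-C9 distance of 2.30 Å at the transition state, against a C5-C9 distance of 1.51 Å at the product end of the path. The blind forecast of 2.20 Å for C5-C9 at the transition state is 0.10 Å shorter than the calculated value and counts as a hit. On the oxygen side the structure shows an O8-C4 distance of 2.69 Å, to be set beside an O8-C4 distance of 1.45 Å at the product end of the path. For this distance, the blind forecast of 2.45 Å for O8-C4 at the transition state is 0.24 Å shorter than the calculated value.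

How much bonding is there at that point? A word on terms: by bond order is meant the Wiberg bond order in the IAO basis, by charge the IAO charge, at B3LYP-D3(BJ)/def2-SVP. In these terms C5-C9 has covered 23% of the way to its product bond order at the transition state, and O8-C4 has covered 10% of the way to its product bond order. In the motion across the saddle point, of the stretching of the two forming bonds in the imaginary mode, C5-C9 makes up 81%. The old bonds can be read the same way, with a C9-C4 bond order of 1.52 at the transition state and a C5-N2 bond order of 2.10. Electrons have also moved between the two molecules: partner B has given up 0.08 e of charge at the transition state. As a summary figure, on average the two forming bonds stand at 16% of their change in bond order at the transition state. Regarding the place of the saddle point on the path, the blind forecast that the transition state would be early holds: the saddle point is early.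

That leaves the energies, and the convention comes with them: what follows is electronic energy at ωB97M-V/def2-TZVP on geometries from B3LYP-D3(BJ)/def2-SVP in the gas phase wherever nothing else is named, with each barrier counted from the separated molecules. The calculation finds a reaction energy in electronic energy between the separate, relaxed molecules of the two sides at ωB97M-V/def2-TZVP//B3LYP-D3(BJ)/def2-SVP in the gas phase that comes to -58.5 kcal/mol. The height of the climb depends on the method used: with the saddle point and the minima on both sides kept as optimised at B3LYP-D3(BJ)/def2-SVP, the barrier in electronic energy above the separated molecules in the gas phase comes to 0.4 kcal/mol at B3LYP-D3(BJ)/def2-SVP, -1.2 kcal/mol at B3LYP-D3(BJ)/6-31G(d), 5.5 kcal/mol at M06-2X/6-31G(d), 9.6 kcal/mol at ωB97X-D/def2-TZVP and 7.5 kcal/mol at ωB97M-V/def2-TZVP. On the barrier itself, the blind forecast of 14.0 kcal/mol for the barrier in electronic energy above the separated molecules at ωB97M-V/def2-TZVP//B3LYP-D3(BJ)/def2-SVP in the gas phase lies 6.5 kcal/mol over the calculated value.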